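`[CH3:5][OH:1].Clc1ccc([N:4]=[CH2:7])cc1`

All right, let us start with what is on the board. C5 is the carbon of an alcohol: it bears the hydroxyl oxygen O1, O1 bears H1, and H5 is one of the three hydrogens on C5. In the other partner, N4 bears a benzene ring with a chlorine para to it, and N4 is double-bonded to C7, a methylene end. Here is the step as we draw it: `[CH3:5][OH:1].Clc1ccc([N:4]=[CH2:7])cc1>>[CH2:5]=[O:1].Clc1ccc([NH:4][CH3:7])cc1`. As drawn, from left to right, this step is an uncatalysed transfer of two hydrogens from an alcohol to an imine. We read the changes straight off the drawing. H5-C5 and O1-H1 break, H5-C7 and H1-N4 form, C5-O1 rises to a double bond, and C7-N4 drops to a single bond.

Before any numbers go up, we take the forecaster's side of the board. The forecaster reasoned that two neutral closed-shell partners with no catalyst and no polar medium would have to pay for this double transfer on their own. It reasoned that C5 should give up H5 only reluctantly with a single oxygen lone pair to support the developing positive character. It thought that the departure of H1 should help by pushing electron density from O1 into C5. The forecaster expected a transition state near the middle because trading a carbon-nitrogen pi bond for a carbon-oxygen pi bond should be roughly thermoneutral. The forecaster reasoned that the proton should move first to the most basic site and that the hydride motion should come next. It expected the H5-C5 bond to lengthen noticeably before the new bond to C7 had substantially formed. The forecaster concluded that this asynchrony would make the path run in two stages through its one saddle.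

Now we need energies and bond orders on the board. Unless something else is named, an energy here is an electronic energy at B3LYP-D3(BJ)/def2-SVP in the gas phase, and a barrier is counted from the complex of the two partners. Bond orders are Wiberg bond orders in the IAO basis.

Where along the path does the transition state lie? The transition state comes at 50% of the stretch of the path in which the bonds change. At that saddle we keep our eyes on H1 and H5. 50% into the stretch of the path in which the bonds change, the electronic energy at B3LYP-D3(BJ)/def2-SVP in the gas phase stands at 29.4 kcal/mol above the complex of the two partners; H5-C7 is 1.51 Å long (bond order 0.35), H1-N4 is 1.16 Å long (0.58), H5-C5 is 1.28 Å long (0.59), O1-H1 is 1.33 Å long (0.31). How high is that saddle? The calculation gives a barrier in electronic energy above the complex of the two partners at B3LYP-D3(BJ)/def2-SVP in the gas phase that comes to 29.4 kcal/mol. Beside it we write a barrier in electronic energy above the complex of the two partners at ωB97M-V/def2-TZVP//B3LYP-D3(BJ)/def2-SVP in the gas phase that comes to 35.9 kcal/mol. The blind forecast of 36.0 kcal/mol for the barrier in electronic energy above the complex of the two partners at B3LYP-D3(BJ)/def2-SVP in the gas phase came out 6.6 kcal/mol too high.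

And the balance of the bond changes at that point? The blind forecast that the transition state would be central holds: judged by how far the bond changes have come, the transition state is central.

Do the two hydrogens move together or one after the other? H5-C5 reaches half of its change at 56% of the stretch of the path in which the bonds change, and H5-C7 reaches half of its change at 57% of that stretch. For H1, O1-H1 reaches half of its change at 44% of that stretch, and H1-N4 reaches half of its change at 44% of that stretch. The blind forecast that H5-C5 would change before H5-C7 along the path stays open: the calculation does not settle it. On the shape of the path, the forecast that the path would run in two stages does not hold: the path runs in one stage.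

Then we take one point on the descent and watch H5-C7 and H1-N4. 94% into the stretch of the path in which the bonds change, the electronic energy at B3LYP-D3(BJ)/def2-SVP in the gas phase stands at 8.9 kcal/mol above the complex of the two partners; H5-C7 is 1.12 Å long (bond order 0.86), H1-N4 is 1.02 Å long (0.84), H5-C5 is 1.85 Å long (0.07), O1-H1 is 1.74 Å long (0.06). The point at 94% of that stretch is not the path's end: its energy stands 14.0 kcal/mol above the minimum at the product end of the path. The calculation finds a reaction energy of -5.1 kcal/mol in electronic energy between the minima at the two ends of the path at B3LYP-D3(BJ)/def2-SVP in the gas phase. At this level, and between those minima, the step is more downhill than the forecaster's guess of roughly thermoneutral.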